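`COC[N:8]=[N+:1]=[N-:4].C[C:3]#[C:6]Br`

Which bonds among N8, N1, N4, C3 and C6 have to be made and broken in `COC[N:8]=[N+:1]=[N-:4].C[C:3]#[C:6]Br>>COC[n:8]1[n:1][n:4][c:3](C)[c:6]1Br`, and what barrier does this step have? As drawn, from left to right, this step is a 1,3-dipolar cycloaddition of an azide to an alkyne. Two bonds have to be made: N8-C6, between the substituted nitrogen of the azide and the bromine-bearing carbon of the alkyne, and N4-C3, between the end nitrogen of the azide and the methyl-bearing carbon of the alkyne. Both new bonds join a nitrogen to a carbon. No bond breaks as drawn; three bonds change their drawn order. The azide is a chain of three nitrogens. N8 bears the methylene carbon of a methoxymethyl group and is drawn with a double bond to N1. N1 has a formal positive charge and is drawn with a double bond to N4, and N4 has a formal negative charge and bears no substituent. The alkyne is a chain of three carbons with a bromine at one end: C3 bears a methyl group, C6 bears the bromine, and a triple bond joins C6-C3. N8-N1, N1-N4 and C6-C3 all remain as bonds in the product, where each is drawn as a ring bond. The bond from C6 to bromine and the bond from C3 to the methyl group stay in place as drawn. New in the product is a five-membered ring of three nitrogens and two carbons, closed by N8-C6 and N4-C3. In it N8 bears the methoxymethyl group, C6 the bromine and C3 the methyl group, while N1 and N4 bear no substituent and the drawn formal charges of the azide are gone. Electronic energies in the gas phase, barriers from the separated molecules; both levels on geometries from B3LYP-D3(BJ)/def2-SVP. At B3LYP-D3(BJ)/def2-SVP this step's barrier is 14.3 kcal/mol, at B3LYP-D3(BJ)/def2-TZVP 18.1 kcal/mol: a move by +3.8 kcal/mol. For that change the class's median is +3.6 kcal/mol over 125 steps computed alike; eight of ten lie between +3.0 kcal/mol and +4.8 kcal/mol; this step lies inside that span. Add the class's median to a barrier at B3LYP-D3(BJ)/def2-SVP: in eight of ten or more of these steps the sum lay within 1.2 kcal/mol of the barrier at B3LYP-D3(BJ)/def2-TZVP; on a next step of the class allow for as much. Tried on this step: 17.9 kcal/mol expected, 18.1 kcal/mol found at B3LYP-D3(BJ)/def2-TZVP: off by 0.2 kcal/mol, inside the allowance.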